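Question: for the reaction `O=[N:8][CH2:1][NH:4][CH3:5]>>[NH:4]=[CH2:1].O=[N:8][CH3:5]`, how high is the barrier and what kind of transition state does the step have, in terms of its position between the two sides? The convention for the answer: barriers are counted from the reactant as the data set optimised it on its own; unless something else is named they are given in electronic energy, in the gas phase, at B3LYP-D3/TZVP. The saddle point and the energies, at B3LYP-D3/TZVP, come from the RGD1 data set, which assigned the saddle point to this reaction with a trained classifier and reports no path followed from it at a DFT level; ours, on the data set's geometries, are the bond orders and charges, at B3LYP-D3(BJ)/def2-SVP.

Solution. Read the reactant `O=[N:8][CH2:1][NH:4][CH3:5]` as a chain. The nitroso nitrogen N8 is bonded to the methylene carbon C1, C1 is bonded to the amine nitrogen N4, and N4 carries the methyl carbon C5. On the product side stand two molecules, `[NH:4]=[CH2:1]` and `O=[N:8][CH3:5]`. In the second of these the methyl group sits on N8, so C5-N8 forms and C5-N4 breaks. The two products share no bond, so C1-N8 breaks as well. C1-N4 rises to a double bond. The four reacting atoms C1, N4, C5 and N8 form a ring of four at the saddle point, with the methyl carbon held between two nitrogens.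

Where does the methyl carbon stand between its two nitrogens, and how long is the bond that holds the fragments to each other? At the saddle point the calculation gives C5-N8 at 2.05 Å and C5-N4 at 2.18 Å and C1-N8 at 1.60 Å at the transition state.

How far has each bond changed? On the meaning of the quantities: the charges are IAO charges and the bond orders are of Wiberg's kind, in the IAO basis, at B3LYP-D3(BJ)/def2-SVP on the data set's geometries. For the methyl transfer the calculation gives C5-N8 with a bond order of 0.45 at the transition state and C5-N4 with a bond order of 0.40. In shares of the change, C5-N8 has made 43% of its change in bond order, and C5-N4 has made 61% of its change in bond order. The next bond to ask about is the one between the two fragments: C1-N8 has made 18% of its change in bond order. Set against the methyl transfer, C5-N8 is further along than C1-N8 at the transition state, and at the transition state, C5-N4 is further along than C1-N8. The bond that becomes the double bond of the imine appears as C1-N4 with a bond order of 1.18 at the transition state.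

Do the bonds change evenly, and where does the saddle point lie between the two sides? The calculation gives a synchronicity of 0.72 at the transition state. Averaged, the three forming and breaking bonds have made 41% of their change in bond order on average at the transition state, and this is a central transition state.

How high is the saddle point? The calculation gives a barrier in electronic energy at B3LYP-D3/TZVP in the gas phase (above the reactant as the data set optimised it on its own) that comes to 63.7 kcal/mol. What does the step cost or return between the two sides? The calculation gives a reaction energy in electronic energy at B3LYP-D3/TZVP in the gas phase (between the molecules of the two sides, each as the data set optimised it on its own) that comes to 17.1 kcal/mol. For the way back, from the imine and the nitroso compound, it gives a 46.5 kcal/mol reverse barrier in electronic energy at B3LYP-D3/TZVP in the gas phase (above the separate products, each as the data set optimised it on its own).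

In short: a barrier of 63.7 kcal/mol in electronic energy at B3LYP-D3/TZVP in the gas phase (above the reactant as the data set optimised it on its own); a central transition state.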